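Which bonds have to be made and broken in `Fc1ccc([C:6]#[N+:1][O-:9])cc1.COC[C:7]#[CH:5]>>COC[c:7]1[o:9][n:1][c:6](-c2ccc(F)cc2)[cH:5]1`? Two bonds form, C6-C5 and O9-C7. Nothing has to come apart outright: compare the two sides and you will see that every pair of atoms bonded on the left is still bonded on the right. Where do the new bonds go? C6 carries the fluorophenyl ring and is joined to N1, and N1 carries O9. That chain of three atoms comes from one molecule. The other molecule brings C5 and C7, the two carbons of its triple bond: C5 carries the hydrogen, C7 the methoxymethyl group. So C6 meets C5, O9 meets C7, and the product has a ring of five atoms.

As drawn, from left to right, this step is a 1,3-dipolar cycloaddition of a nitrile oxide to an alkyne.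

At the saddle point of this step, the reacting atoms form a ring of five atoms. That saddle point was found at B3LYP-D3(BJ)/def2-SVP in the gas phase, and the minima on both sides were optimised at that level too. Every other level you meet here is a single point on those structures. So what is open? How high is the barrier at the level of the geometry? What does each other level give? And how far does each value lie from the first one?

Unless something else is named, barriers are counted from the separated molecules and given in electronic energy, in the gas phase, at B3LYP-D3(BJ)/def2-SVP. Start with the level that found the structures, where the calculation gives a barrier of 8.9 kcal/mol at B3LYP-D3(BJ)/def2-SVP in the gas phase, in electronic energy, above the separated molecules. Swap the basis set and you get a barrier of 11.3 kcal/mol at B3LYP-D3(BJ)/def2-TZVP//B3LYP-D3(BJ)/def2-SVP in the gas phase, in electronic energy, above the separated molecules. A second swap of basis set brings a barrier of 6.9 kcal/mol at B3LYP-D3(BJ)/6-31G(d)//B3LYP-D3(BJ)/def2-SVP in the gas phase, in electronic energy, above the separated molecules. Another level on that basis set gives a barrier of 12.5 kcal/mol at B3LYP/6-31G(d)//B3LYP-D3(BJ)/def2-SVP in the gas phase, in electronic energy, above the separated molecules. Then comes another functional on the basis set of the geometry, with a barrier of 9.1 kcal/mol at PBE0-D3(BJ)/def2-SVP//B3LYP-D3(BJ)/def2-SVP in the gas phase, in electronic energy, above the separated molecules.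

Now the reaction energies, in the same order of levels. The level of the geometry gives a reaction energy of -83.1 kcal/mol at B3LYP-D3(BJ)/def2-SVP in the gas phase, in electronic energy, between the separate, relaxed molecules of the two sides. Next stands a reaction energy of -76.7 kcal/mol at B3LYP-D3(BJ)/def2-TZVP//B3LYP-D3(BJ)/def2-SVP in the gas phase, in electronic energy, between the separate, relaxed molecules of the two sides. The following level has a reaction energy of -86.5 kcal/mol at B3LYP-D3(BJ)/6-31G(d)//B3LYP-D3(BJ)/def2-SVP in the gas phase, in electronic energy, between the separate, relaxed molecules of the two sides. After it you read a reaction energy of -80.6 kcal/mol at B3LYP/6-31G(d)//B3LYP-D3(BJ)/def2-SVP in the gas phase, in electronic energy, between the separate, relaxed molecules of the two sides. The series closes with a reaction energy of -90.9 kcal/mol at PBE0-D3(BJ)/def2-SVP//B3LYP-D3(BJ)/def2-SVP in the gas phase, in electronic energy, between the separate, relaxed molecules of the two sides.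

How far does each barrier lie from the value at the level of the geometry? Take the levels in the order you already know. In electronic energy in the gas phase, the change from B3LYP-D3(BJ)/def2-SVP to B3LYP-D3(BJ)/def2-TZVP//B3LYP-D3(BJ)/def2-SVP raises the barrier, counted from the separated molecules, by 2.4 kcal/mol. Next, in electronic energy in the gas phase, the change from B3LYP-D3(BJ)/def2-SVP to B3LYP-D3(BJ)/6-31G(d)//B3LYP-D3(BJ)/def2-SVP lowers the barrier, counted from the separated molecules, by 2.0 kcal/mol. Then, in electronic energy in the gas phase, the change from B3LYP-D3(BJ)/def2-SVP to B3LYP/6-31G(d)//B3LYP-D3(BJ)/def2-SVP raises the barrier, counted from the separated molecules, by 3.6 kcal/mol. Finally, in electronic energy in the gas phase, the change from B3LYP-D3(BJ)/def2-SVP to PBE0-D3(BJ)/def2-SVP//B3LYP-D3(BJ)/def2-SVP moves the barrier, counted from the separated molecules, by 0.2 kcal/mol: the two values count as about the same.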